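`Clc1ccc([C@H:2]([F:9])[CH2:8][SiH3:3])cc1`

Let us start with what sits on the atoms as drawn. C2 carries F9 and the para-chlorophenyl ring. Its neighbour C8 is a methylene group that carries the silyl group, with Si3 as its silicon. So we have fluorine on one carbon and silicon on the next. We write the step out in full: `Clc1ccc([C@H:2]([F:9])[CH2:8][SiH3:3])cc1>>[F:9][SiH3:3].Clc1ccc([CH:2]=[CH2:8])cc1`.

The step drawn here, read from left to right, is a four-centre beta-elimination of a 2-substituted ethylsilane.

Reading the drawing, Si3-F9 forms, and Si3-C8 and C2-F9 break. C8-C2 rises to a double bond. The products are `F[SiH3]` and the alkene `C=Cc1ccc(Cl)cc1`.

So what should happen, judging from these structures alone? The forecaster reasoned that silicon would accept a fifth partner while the fluorine stayed on carbon. It expected Si3-F9 to change before C2-F9. It expected Si3-C8 to let go only once silicon had captured the fluorine. It pictured a path that would run in two stages. The forecaster argued that the strong driving force should pull the transition state toward the reactant side. It reasoned that the four-centre geometry would demand distortion before any bonding benefit, and it judged the transition state central. The forecaster thought that the aryl and silyl groups would ease the partial positive charge on C2 and lower the barrier.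

Now we walk the path, and we agree at the board that what follows is electronic energy at B3LYP-D3(BJ)/def2-SVP in the gas phase, with each barrier counted from the minimum at the reactant end of the path, wherever nothing else is named. Bond orders are Wiberg bond orders in the IAO basis and charges are IAO charges.

Take F9 with Si3 and C2: once 2% of the stretch of the path in which the bonds change lies behind, the electronic energy at B3LYP-D3(BJ)/def2-SVP in the gas phase has come to 6.5 kcal/mol above the minimum at the reactant end of the path; Si3-F9 measures 2.47 Å (bond order 0.06), Si3-C8 measures 1.91 Å (0.89), C2-F9 measures 1.43 Å (0.81).

Where does the transition state lie? 51% of the stretch of the path in which the bonds change lies before the transition state.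

The climb to it comes out as a 29.3 kcal/mol barrier in electronic energy above the minimum at the reactant end of the path at ωB97M-V/def2-TZVP//B3LYP-D3(BJ)/def2-SVP in the gas phase. On the path's own profile we have a 31.1 kcal/mol barrier in electronic energy above the minimum at the reactant end of the path at B3LYP-D3(BJ)/def2-SVP in the gas phase. The blind forecast of 33.0 kcal/mol for the barrier in electronic energy above the minimum at the reactant end of the path at B3LYP-D3(BJ)/def2-SVP in the gas phase turned out 1.9 kcal/mol too high, which counts as a hit.

The blind forecast that the transition state would be central holds: at the transition state the three forming and breaking bonds stand, on average, at 50% of their change in bond order; under 40% counts as early and over 60% as late, so it is central; the per cent of the stretch measures something else, the place on the way.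

Do the bonds change together or one after the other? Along the path Si3-C8 lags behind C2-F9. Concerning the two bonds to F9, the blind forecast that Si3-F9 would change before C2-F9 along the path stays open: the calculation does not settle it. The forecast that the path would run in two stages does not hold: the path has a single stage.

Our attention moves to Si3-C8 and C2-F9: once 74% of the stretch of the path in which the bonds change lies behind, the electronic energy at B3LYP-D3(BJ)/def2-SVP in the gas phase has come to 21.2 kcal/mol above the minimum at the reactant end of the path; Si3-F9 measures 1.72 Å (bond order 0.56), Si3-C8 measures 2.29 Å (0.29), C2-F9 measures 2.22 Å (0.06).

The point at 74% of that stretch is not the path's end: its energy stands 36.8 kcal/mol above the minimum at the product end of the path. For the step as drawn, the calculation gives a -15.6 kcal/mol reaction energy in electronic energy between the minima at the two ends of the path at B3LYP-D3(BJ)/def2-SVP in the gas phase.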